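`[Ni:2](<-[C:5]1N(c2c(C)cccc2C)C=CN1c1c(C)cccc1C)([Br:6])[CH2:3][CH2:1]c1cc(c2cc(C(=O)NCc3ccccc3)c(C)nc2c1O)Br`

The organic partner is a two-carbon chain on Ni2, bound through its end carbon C3, while its other carbon C1 bears H1 and a quinoline ring. The benzyl amide and the methyl group sit on the pyridine half of that quinoline, the hydroxyl and the bromine on its benzene half, and C1 is attached to the ring carbon next to the one with the hydroxyl. Written with its labels, the step is `[Ni:2](<-[C:5]1N(c2c(C)cccc2C)C=CN1c1c(C)cccc1C)([Br:6])[CH2:3][CH2:1]c1cc(c2cc(C(=O)NCc3ccccc3)c(C)nc2c1O)Br>>[NiH:2]<-1(<-[CH:1](c2c(c3c(c(c2)Br)cc(c(n3)C)C(=O)NCc2ccccc2)O)=[CH2:3]1)(<-[C:5]1N(C=CN1c1c(cccc1C)C)c1c(C)cccc1C)[Br:6]`. The change drawn is a beta-hydride elimination at nickel. As drawn, Ni2-H1 forms, and C1-H1 breaks; C1 joins Ni2 as part of the bound alkene. The coordinates and energies stem from OrbMol v2, which is a neural network potential. In the starting complex Ni2 holds a dixylyl imidazolylidene carbene and bromide. This is a single step of the cycle, from a complex treated as formed. Though it is not drawn, at the start H1 and C1 are already held by Ni2, an agostic contact. At the start C3 stands across Ni2 from C5, at the end the former H1 from Br6, and no rearranged form was computed.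

The forecaster saw the structures, the type of step, the method and a remark on the start, but no number. The forecaster read the start as an agostic alkyl on nickel with much of the approach cost already paid, and took what remained to be a stretch of C1-H1 while the metal took up the hydrogen, a short, low climb. The hydride was judged to gain from ending up opposite the weak donor bromide rather than the strong carbene, although the strained arrangement of C3 opposite the carbene was thought to ease only in part as C3 turned from a bound alkyl carbon into an olefin end. Benzylic C1, with its aryl ring bearing an ortho hydroxyl and a bromine, seemed ready to take on olefin character through conjugation, which stabilised the developing side-on alkene and brought the saddle down somewhat. Against this, the forecaster counted the rotation of that bulky ring into the coordination plane near the flanking xylyl groups, a minor steric penalty, as these groups demand less room than larger aryl groups. First-row nickel forms weaker metal-hydride bonds than its heavier relatives, yet agostic-to-hydride shifts on it still seemed easy, and the forecaster settled on a modest barrier. At the saddle, Ni2-H1 was taken to be almost at its final hydride length, only slightly past a finished bond.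

The energies come first, then the bond lengths around Ni2. OrbMol v2 aims to copy ωB97M-V/def2-TZVPD, and a small network taught at this level on similar steps corrected its electronic energies. All three points were computed with paired spins, as a singlet. The measure is gas-phase electronic energy, from the starting minimum. The step crosses a 2.2 kcal/mol barrier. A single starting conformer stands behind the barrier. For the barrier the forecast was 7.0 kcal/mol, 4.8 kcal/mol too high. End minus start is 0.4 kcal/mol, too little to call one the lower. One barrier of the step, forward or back, lies near the method's error. Zero-point energy is not part of the electronic energies, while a hydrogen moves in this step, and the reverse barrier stays below one kcal/mol once zero-point energy is added.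

The bond lengths give the structural side of the step. In the first minimum C1-H1 comes to 1.21 Å, and Ni2-C1 is 2.12 Å in the first minimum. Ni2-C3 runs from 1.88 Å in the first minimum to 2.00 Å at the saddle point, and C3-C1 passes from 1.48 Å through 1.40 Å at the saddle to 1.36 Å. Ni2-C5 is 1.96 Å in the first minimum, 1.91 Å at the saddle and 1.87 Å in the second minimum. Ni2-Br6 comes to 2.36 Å at the saddle, against 2.30 Å in the first minimum and 2.40 Å in the second minimum. In the first minimum Ni2-H1 is 1.64 Å, at the saddle point 1.45 Å, in the second minimum 1.44 Å. The guess of 1.47 Å for Ni2-H1 at the transition state came out 0.02 Å too long. The saddle-point length of C1-H1 is left out, as the method fixes it less well.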